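`C1CC1[C:5]1=[CH:9][CH:4]=[CH:3][C@@H:7]1[SiH3:8]`

Si8-C7 has to break, and Si8 needs a new carbon partner in the ring: Si8-C5 forms on one path, Si8-C3 on the other. Those are the only bonds to the silyl group that change. The starting structure, with labels, is `C1CC1[C:5]1=[CH:9][CH:4]=[CH:3][C@@H:7]1[SiH3:8]`. Its ring has five carbon atoms, two drawn double bonds and one saturated ring carbon. That saturated carbon is C7, which bears the silyl group and a hydrogen. Its two ring neighbours are C5, which carries the cyclopropyl group, and C3, which carries a hydrogen. Note to self: on either path the silyl group moves to a ring atom adjacent to C7. The cyclopropyl ring has no bond among those that change.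

Path 2 is `C1CC1[C:5]1=[CH:9][CH:4]=[CH:3][C@@H:7]1[SiH3:8]>>C1CC1[C@:5]1([SiH3:8])[CH:7]=[CH:3][CH:4]=[CH:9]1`. Si8-C5 forms and Si8-C7 breaks. C7-C3 rises to a double bond, as does C9-C4; C5-C9 drops to a single bond, as does C4-C3. The product is `[SiH3:8][C:5]1(C2CC2)[CH:7]=[CH:3][CH:4]=[CH:9]1`, where C5 bears the silyl group and the cyclopropyl group and has no hydrogen.

Path 1 is `C1CC1[C:5]1=[CH:9][CH:4]=[CH:3][C@H:7]1[SiH3:8]>>C1CC1[C:5]1=[CH:7][C@H:3]([SiH3:8])[CH:4]=[CH:9]1`. Its reactant is drawn as the mirror image of the starting structure above, but either enantiomer can take either path. Si8-C3 forms and Si8-C7 breaks. C7-C5 rises to a double bond, as does C4-C9; C3-C4 drops to a single bond, as does C9-C5. The product is `[SiH3:8][C@@H:3]1[CH:4]=[CH:9][C:5](C2CC2)=[CH:7]1`, where C3 bears the silyl group and a hydrogen, and C5 keeps its cyclopropyl group.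

So the two double bonds of the ring shift on both paths, and the fork comes down to the receiving carbon. Open questions for these notes: where does each transition state lie between its two sides? How does the bond change compare between the paths? What charge does the receiving carbon carry at the saddle point? How high is each barrier, and where does each product lie?

Start with the saddle points. By bond order is meant the Wiberg bond order in the IAO basis, by charge the IAO charge, at B3LYP-D3(BJ)/def2-SVP. For the position along the path, the transition state is central in both paths. Setting the two saddle points side by side, the two paths are about the same in the mean share of their change in bond order that the two forming and breaking bonds have made, the charge on Si8, the charge on C7 and the synchronicity, all at the transition state. The receiving carbon is where they part. Path 2 shows -0.09 e on C5 at the transition state of path 2, and path 1 shows -0.25 e on C3 at the transition state of path 1.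

Now the heights. What follows is electronic energy at ωB97M-V/def2-TZVP on geometries from B3LYP-D3(BJ)/def2-SVP in the gas phase wherever nothing else is named, with each barrier counted from the reactant at its lowest located minimum. In the calculation, the barrier in electronic energy above the reactant at its lowest located minimum at ωB97M-V/def2-TZVP//B3LYP-D3(BJ)/def2-SVP in the gas phase on path 1, 13.3 kcal/mol, and that on path 2, 13.5 kcal/mol, are about the same. Written as a gap, the barrier in electronic energy above the reactant at its lowest located minimum at ωB97M-V/def2-TZVP//B3LYP-D3(BJ)/def2-SVP in the gas phase of path 2 and that of path 1 lie 0.2 kcal/mol apart, which counts as about the same. For the verdict, path 1 and path 2 lie too close to name a winner.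

Turning to the two products, the reaction energy in electronic energy between the separate, relaxed molecules of the two sides at ωB97M-V/def2-TZVP//B3LYP-D3(BJ)/def2-SVP in the gas phase on path 2, 3.7 kcal/mol, is higher than that on path 1, 0.4 kcal/mol. One last look at the two barriers: the barrier in electronic energy above the reactant at its lowest located minimum at B3LYP-D3(BJ)/def2-SVP in the gas phase on path 1, 14.7 kcal/mol, and that on path 2, 15.3 kcal/mol, are about the same.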